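`O=[C:8]1[CH2:6][CH2:1][N:9]1c1ccc(C(F)(F)F)cc1`

C6-C8 and C1-N9: those are the two bonds you have to break in `O=[C:8]1[CH2:6][CH2:1][N:9]1c1ccc(C(F)(F)F)cc1>>O=[C:8]=[N:9]c1ccc(C(F)(F)F)cc1.[CH2:6]=[CH2:1]`. As drawn, from left to right, this step is a [2+2] cycloreversion of a beta-lactam to an alkene and an isocyanate. What are you looking at on the left? A four-membered ring of C8, C6, C1 and N9. C8 is the carbonyl carbon of that ring, with its oxygen doubly bonded to it, and N9 is the amide nitrogen, singly bonded to C8. C6 and C1 are two methylene carbons, each with two hydrogens and no other substituent. What does N9 carry outside the ring? A benzene ring, joined through one of its carbons, and on the carbon opposite that one stands the trifluoromethyl group. Where do the four ring atoms end up? C6-C8 and C1-N9 are opposite sides of the ring, and cutting them leaves two pairs of neighbours: C6 with C1, and N9 with C8. What is new on the right? C6-C1 rises to a double bond, and each of these two carbons now bears two hydrogens and that double bond: this pair is the alkene `C=C`. N9-C8 rises to a double bond as well, and C8 now bears two double bonds, one to its oxygen and one to N9, in the isocyanate `O=C=Nc1ccc(C(F)(F)F)cc1`. Electronic energies in the gas phase, barriers from the reactant at its lowest located minimum; both levels on geometries from B3LYP-D3(BJ)/def2-SVP. Between B3LYP/def2-SVP and B3LYP-D3(BJ)/def2-SVP this step's barrier moves by +0.3 kcal/mol: from 57.9 kcal/mol to 58.2 kcal/mol. For that change the class's median is 0.0 kcal/mol over 43 steps computed alike; eight of ten lie between -0.4 kcal/mol and +0.3 kcal/mol; this step lies at the upper edge of that span. A small median move, 0.0 kcal/mol: the allowance is what to mind; what carries over to a next step computed alike is the barrier at B3LYP/def2-SVP plus the class's median, with an allowance of 0.4 kcal/mol, as an estimate of the barrier at B3LYP-D3(BJ)/def2-SVP: it held in eight of ten or more of these steps. This step's own barriers, 57.9 kcal/mol at B3LYP/def2-SVP and 58.2 kcal/mol at B3LYP-D3(BJ)/def2-SVP, differ by 0.3 kcal/mol; with the median added the sum reads 57.9 kcal/mol and misses by 0.3 kcal/mol: within the allowance. This step is one of the 43 steps counted.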